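`C[S@@:6](=[O:7])[CH:1]1CCC(C(F)(F)F)(C(F)(F)F)C[CH2:4]1`

The bonds to be made and broken are H4-O7, which forms, and H4-C4 and C1-S6, which break, in the step `C[S@@:6](=[O:7])[CH:1]1CCC(C(F)(F)F)(C(F)(F)F)C[CH2:4]1>>C[S:6][OH:7].FC(F)(F)C1(C(F)(F)F)CC[CH:1]=[CH:4]C1`. As drawn, from left to right, this step is a sulfoxide syn elimination. The starting material, `C[S@@:6](=[O:7])[CH:1]1CCC(C(F)(F)F)(C(F)(F)F)C[CH2:4]1`, is a cyclohexane ring with a methyl sulfoxide group on one carbon. That ring carbon is C1: it bears one hydrogen, the sulfur S6 and two ring neighbours, one of which is C4. S6 carries a methyl group and the oxygen O7, drawn with a double bond, and its configuration is drawn as defined. C4 is a ring methylene, and H4 is one of its two hydrogens. On its far side stands a further methylene, then the ring carbon with two trifluoromethyl groups, and two further methylenes lead from there back to C1. The hydrogen that O7 has to collect therefore sits on the carbon beside the one that holds the sulfur. Two molecules come out of the step. One is `C[S:6][OH:7]`, in which S6 holds the methyl group and a single bond to O7, and O7 bears the former H4. The other is `FC(F)(F)C1(C(F)(F)F)C[CH:4]=[CH:1]CC1`, a cyclohexene: C4-C1 rises to a double bond, and C1 and C4 each now bear one hydrogen. The geometries come from B3LYP-D3(BJ)/def2-SVP; the barriers, electronic energies in the gas phase, count from the reactant at its lowest located minimum. At B3LYP-D3(BJ)/def2-SVP this step's barrier is 24.7 kcal/mol, at B3LYP-D3(BJ)/def2-TZVP 30.6 kcal/mol: a move by +5.9 kcal/mol. Computed alike, 121 steps of its class show a median move of +6.1 kcal/mol; the middle eight tenths reach from +5.0 kcal/mol to +7.2 kcal/mol: this step lies inside that span. The barrier at B3LYP-D3(BJ)/def2-TZVP of a next step computed alike is estimated by its barrier at B3LYP-D3(BJ)/def2-SVP with the class's median added, give or take 1.1 kcal/mol: no fewer than eight of ten counted steps lay within the allowance. This step's own barriers, 24.7 kcal/mol at B3LYP-D3(BJ)/def2-SVP and 30.6 kcal/mol at B3LYP-D3(BJ)/def2-TZVP, differ by 5.9 kcal/mol; with the median added the sum reads 30.8 kcal/mol and misses by 0.2 kcal/mol: within the allowance. The 121 steps counted include this step.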